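What can be read off the two drawings before any energy is known? The diene `[CH2:3]=[CH:4][C:6](=[CH2:1])Br` carries a bromine on C6, and its two ends, C1 and C3, are the atoms that must meet the alkene. The alkene partners are `[CH2:8]=[C:9](Cl)C(=O)OC` and `[CH2:8]=[C:9](F)C(=O)OC`. Each has a methylene end, C8, and a carbon, C9, that bears the ester group and one halogen. Two bonds must form, C3-C9 and C1-C8, while C3-C4, C1-C6 and C8-C9 drop to single bonds and C4-C6 rises to a double bond in the six-membered ring of the product. The one change, chlorine in the chloro member and fluorine in the fluoro member, sits directly on C9, an atom that gains a bond.

From the structures alone, what should that halogen do to the barrier? The forecaster reasoned that both halogens would draw density out of the alkene and lower its empty orbital. The forecaster argued that fluorine would push lone-pair density back into the double bond and raise that orbital again. Chlorine was thought to donate far less, which should leave its alkene the better partner. The forecaster concluded that the chloro member would have the lower barrier, and it guessed a size for the gap.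

Unless something else is named, an energy here is an electronic energy at ωB97M-V/def2-TZVP on geometries from B3LYP-D3(BJ)/def2-SVP in the gas phase, and a barrier is counted from the separated molecules. As to direction, the blind forecast that the chloro member would have the lower barrier holds: the barrier in electronic energy above the separated molecules at ωB97M-V/def2-TZVP//B3LYP-D3(BJ)/def2-SVP in the gas phase for the chloro member, 17.4 kcal/mol, is lower than that for the fluoro member, 18.6 kcal/mol. The blind forecast of 1.5 kcal/mol for the gap by which the chloro member would lie below the other, both barriers taken in electronic energy above the separated molecules at ωB97M-V/def2-TZVP//B3LYP-D3(BJ)/def2-SVP in the gas phase, came out 0.3 kcal/mol too large, which counts as a hit. How far apart do the two barriers stand? The barrier in electronic energy above the separated molecules at ωB97M-V/def2-TZVP//B3LYP-D3(BJ)/def2-SVP in the gas phase of the chloro member lies 1.2 kcal/mol below that of the fluoro member.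

A gap between two barriers says nothing yet about the structures behind it. What do the two transition states look like? Charges are IAO charges and bond orders are Wiberg bond orders in the IAO basis, at B3LYP-D3(BJ)/def2-SVP. The halogen sits on C9, and the new bond there is C3-C9. C3-C9 at the transition state of the chloro member, 2.59 Å, is longer than that bond at the transition state of the fluoro member, 2.48 Å. And at the methylene end, where C1-C8 forms? C1-C8 at the transition state of the chloro member, 2.03 Å, is shorter than that bond at the transition state of the fluoro member, 2.09 Å. How evenly do the two bonds come on within each member? At the transition state of the chloro member, C1-C8 is further along than C3-C9, and at the transition state of the fluoro member, C3-C9 is less advanced than C1-C8. Where on the path do these structures stand? The transition state is early in both members.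

Does the halogen also show in the charges on the alkene carbons? The charge on C9 at the transition state of the chloro member, -0.08 e, is more negative than that at the transition state of the fluoro member, 0.23 e, and the charge on C8 at the transition state of the fluoro member, -0.28 e, is more negative than that at the transition state of the chloro member, -0.24 e. At the diene ends, the two members are about the same in the charge on C3 and the charge on C1, all at the transition state. What about the place where the step ends? The reaction energy in electronic energy between the separate, relaxed molecules of the two sides at ωB97M-V/def2-TZVP//B3LYP-D3(BJ)/def2-SVP in the gas phase for the fluoro member, -50.6 kcal/mol, and that for the chloro member, -50.2 kcal/mol, are about the same.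

One question remains for this pair. Does the C3-C9 distance at the transition state go along with the barrier here?

In this pair the lower barrier in electronic energy above the separated molecules at ωB97M-V/def2-TZVP//B3LYP-D3(BJ)/def2-SVP in the gas phase goes with the longer C3-C9 distance at the transition state.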